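At the reactant end of the path, before any bond has started to change, the step stands as drawn: `O=C(C(F)(F)F)[C:9]#[N+:6][S-:5].FC(F)(F)Oc1ccc([C:4]#[N:1])cc1>>O=C(C(F)(F)F)[c:9]1[n:6][s:5][c:4](-c2ccc(OC(F)(F)F)cc2)[n:1]1`. As drawn, from left to right, this step is a 1,3-dipolar cycloaddition of a nitrile sulfide to a nitrile.

The first reactant, `O=C(C(F)(F)F)[C:9]#[N+:6][S-:5]`, holds a chain of three atoms: C9, N6 and S5. C9 is triply bonded to N6. N6 carries a formal positive charge, and S5, bonded to N6 alone, carries a formal negative charge. S5 is the end of the chain and bears no further group. At the other end, C9 is attached to a carbonyl carbon, and that carbonyl carbon carries a trifluoromethyl group, so the substituent on C9 is a trifluoroacetyl group.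

The second reactant, `FC(F)(F)Oc1ccc([C:4]#[N:1])cc1`, is a benzene ring with two groups para to one another: a trifluoromethoxy group and a cyano group. The cyano group consists of C4 and N1, joined by a triple bond. C4 is attached to the benzene ring. N1 is the end of the group, bears no substituent, and has no formal charge.

Two bonds form in this step, and they join the ends of the chain to the two atoms of the cyano group. C9-N1 forms between the carbon bearing the trifluoroacetyl group and the cyano nitrogen. S5-C4 forms between the sulfur and the cyano carbon. No bond breaks as drawn: every atom bonded to another in the reactants stays bonded to it in the product. C9-N6 and N1-C4, the two triple bonds of the reactants, remain as bonds of the new ring, and the bond order of each goes down along the path.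

The product, `O=C(C(F)(F)F)[c:9]1[n:6][s:5][c:4](-c2ccc(OC(F)(F)F)cc2)[n:1]1`, contains a five-membered ring that runs from C9 through N6, S5, C4 and N1 back to C9. The formal charges on N6 and S5 are gone. No bond within the trifluoroacetyl group or the substituted phenyl ring changes. In the product, C9 bears the trifluoroacetyl group, C4 bears the phenyl ring with its para trifluoromethoxy group, and N1 stands between these two ring carbons.

Counted from the complex of the two partners, the energies are electronic, at B3LYP-D3(BJ)/def2-SVP in the gas phase; how far a bond has come is measured by the share made of its change in Wiberg bond order from end to end of the path. The step has a barrier of 12.4 kcal/mol and a reaction energy of -46.3 kcal/mol. At the saddle point C9-N1 measures 1.99 Å (bond order 0.33) and S5-C4 measures 2.88 Å (bond order 0.17). 20%: so far, on the mean, the two forming bonds have come at the saddle point; over 55 steps of the class, computed alike, the median is 20%, and the middle eight tenths run from 17% to 22%: this step lies inside that span. Halved at the median of their reaction energies, -51.7 kcal/mol, these steps show a median of 18% at the saddle points of the more downhill half and of 21% in the other half: in this class the bonds have come less far at the saddle points of the more downhill steps; this step is of the less downhill half. Beside two other classes computed alike, from the most downhill on, each with its median reaction energy and the median of how far the bonds have come at its saddle points: this step's class, 55 steps: -51.7 kcal/mol, 20%; a 1,3-dipolar cycloaddition of a nitrile sulfide to an alkene, 701 steps: -34.9 kcal/mol, 27%; an electrocyclic ring opening of a cyclobutenone to a vinylketene, 701 steps: -1.1 kcal/mol, 59%. A next step of this step's class has 3 points to allow for around the class's median: eight of ten or more of its steps keep within that; less far the more downhill that next step is. B3LYP-D3(BJ)/def2-SVP puts this step's reaction energy too high: on the same geometries ωB97M-V/def2-TZVP gives -55.3 kcal/mol. At ωB97M-V/def2-TZVP the median reaction energy for this step's class would be about -60 kcal/mol in place of -51.7 kcal/mol. At ωB97M-V/def2-TZVP the median reaction energy for the 1,3-dipolar cycloaddition of a nitrile sulfide to an alkene would be about -45 kcal/mol in place of -34.9 kcal/mol.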